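`Fc1ccc([C@H:7]2[CH:2]=[CH:5][S:3]2)cc1`

A: One group changes between two otherwise identical molecules: the group on C7. In one it is 4-fluorophenyl, in the other methoxy. The 4-fluorophenyl member reacts as `Fc1ccc([C@H:7]2[CH:2]=[CH:5][S:3]2)cc1>>Fc1ccc(/[CH:7]=[CH:2]/[CH:5]=[S:3])cc1`, the methoxy member as `CO[C@@H:7]1[CH:2]=[CH:5][S:3]1>>CO/[CH:7]=[CH:2]/[CH:5]=[S:3]`.

B: Read the drawings for me. What does each reactant look like, and where does the group stand relative to the bonds that change?

A: Each reactant is a four-membered ring holding one sulfur atom. S3-C7 breaks and the ring opens. C2-C7 rises to a double bond, C5-C2 drops to a single bond, and S3-C5 rises to a double bond. The group sits directly on C7, an atom that loses a bond.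

B: Then three questions are open. Does the swap change the barrier, and in which direction? Does S3-C7 stand at a different stage at the transition state? What charge sits on each end of that bond?

A: Start with the barrier. In what follows, the level is ωB97M-V/def2-TZVP//B3LYP-D3(BJ)/def2-SVP in the gas phase, the energies are given in electronic energy and a barrier is counted from the reactant at its lowest located minimum, unless something else is named. In the calculation, going from the 4-fluorophenyl member to the methoxy member lowers the barrier in electronic energy above the reactant at its lowest located minimum at ωB97M-V/def2-TZVP//B3LYP-D3(BJ)/def2-SVP in the gas phase by 8.1 kcal/mol, from 21.6 kcal/mol to 13.5 kcal/mol.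

B: And how far has the breaking bond come in each transition state?

A: By bond order is meant the Wiberg bond order in the IAO basis, by charge the IAO charge, at B3LYP-D3(BJ)/def2-SVP. Taking S3-C7 in the optimised structures, the share of its change in bond order that S3-C7 has made at the transition state of the 4-fluorophenyl member, 51%, and that at the transition state of the methoxy member, 51%, are about the same, and the transition state is central in both members.

B: Now the ends of that bond. The group stands on C7. What charge does C7 carry?

A: On the carbon end, the charge on C7 at the transition state of the 4-fluorophenyl member, -0.04 e, is more negative than that at the transition state of the methoxy member, 0.16 e.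

B: And the sulfur end, S3?

A: At S3, the charge on S3 at the transition state of the methoxy member, -0.16 e, is more negative than that at the transition state of the 4-fluorophenyl member, -0.09 e.

B: Where does each step end once the ring has opened?

A: At the end of the path, the reaction energy in electronic energy between the reactant and the product, each at its lowest located minimum at ωB97M-V/def2-TZVP//B3LYP-D3(BJ)/def2-SVP in the gas phase for the 4-fluorophenyl member, -7.1 kcal/mol, is higher than that for the methoxy member, -10.6 kcal/mol.

B: And the barriers from the geometry optimisation itself?

A: Computed that way, the barrier in electronic energy above the reactant at its lowest located minimum at B3LYP-D3(BJ)/def2-SVP in the gas phase for the methoxy member, 8.4 kcal/mol, is lower than that for the 4-fluorophenyl member, 14.0 kcal/mol.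

B: Does the charge on S3 at the transition state go along with the barrier here?

A: In this pair the lower barrier in electronic energy above the reactant at its lowest located minimum at ωB97M-V/def2-TZVP//B3LYP-D3(BJ)/def2-SVP in the gas phase goes with the more negative charge on S3 at the transition state.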